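`C[C:7]([CH:5]=[CH2:2])=[CH2:6].N#C[C:4]#[CH:8]>>C[C:7]1=[CH:5][CH2:2][CH:8]=[C:4](C#N)[CH2:6]1`

`CC(C)(C)[C:7]([CH:5]=[CH2:2])=[CH2:6].N#C[C:4]#[CH:8]>>CC(C)(C)[C:7]1=[CH:5][CH2:2][CH:8]=[C:4](C#N)[CH2:6]1`

Read from left to right, both reactions drawn here are of one class: each is a Diels-Alder reaction with an alkyne as the dienophile.

One thing separates the two drawings: the methyl member carries a methyl group on C7, and the tert-butyl member carries a tert-butyl group on that same carbon. Everything else is shared. In each member the diene is the four-carbon chain C2, C5, C7, C6, with double bonds at C2-C5 and C7-C6. C2 and C6 are bare methylene ends, and C5 holds one hydrogen. The partner is the same small alkyne in both members: a triple bond between C8 and C4, with a hydrogen on C8 and the cyano group on C4. Two new bonds form, C2-C8 and C6-C4, and no bond breaks as drawn. C2-C5 drops to a single bond, C7-C6 also drops to a single bond, C5-C7 rises to a double bond, and C8-C4 is drawn as a double bond in the product. The varied group sits on C7, which forms no new bond; it is next to C6, which does. Each product is a six-membered ring of C7, C5, C2, C8, C4 and C6, with double bonds at C5-C7 and C8-C4, the cyano group on C4 and the varied group on C7.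

The zero of both barriers is the separated molecules; the barriers are given at B3LYP-D3(BJ)/def2-SVP, in the gas phase, all of them; one set of geometries, from B3LYP-D3(BJ)/def2-SVP, serves both kinds of energy, and the harmonic frequencies come from there too; gaps of 1.0 kcal/mol or less are left uncalled; 298.15 K and 1 atm, ideal gas, are the conditions of the free energies; from two separated molecules a barrier in free energy also counts the free motion that is lost when the two move as one at the saddle point, which the electronic energy leaves out.

In electronic energy, the methyl member has a barrier of 13.8 kcal/mol and the tert-butyl member one of 9.6 kcal/mol; between the two lies a gap of 4.2 kcal/mol, the tert-butyl member being the lower.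

In free energy one finds a barrier of 25.2 kcal/mol for the methyl member and of 21.9 kcal/mol for the tert-butyl member; the gap is 3.3 kcal/mol, and the lower barrier is the tert-butyl member's.

From electronic energy to free energy the methyl member's barrier moves by +11.4 kcal/mol and the tert-butyl member's by +12.3 kcal/mol; the tert-butyl member's barrier less the methyl member's makes a gap of -4.2 kcal/mol before the change and of -3.3 kcal/mol after, a move of 0.9 kcal/mol.

With 215 pairs of 239 reactions of this class counted, a barrier's move has a median size of 12.5 kcal/mol, a gap's move one of 0.4 kcal/mol, and eight of ten gaps move by no more than 0.7 kcal/mol; of the 138 pairs with a called gap in electronic energy the order is the same in free energy for 126, the other way round for none and too close to call for 12; this pair is among those counted.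

With a further pair of the class in view, the estimate of the gap in free energy is the gap in electronic energy, to within 0.7 kcal/mol in eight cases of ten; the barriers themselves move at least twice as far: 12.5 kcal/mol in the median against 0.4 kcal/mol; none of these numbers says how accurate the harmonic treatment is.

This pair's own move of the gap, 0.9 kcal/mol, lies beyond the 0.7 kcal/mol that covers eight cases of ten; and the order stands: the lower barrier is the tert-butyl member's in electronic energy and in free energy.

How often such an estimate holds was counted on some computed cases of the class; for further cases it may hold less often.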